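`CO[C@@H:6]1[C:7](=O)[CH:8]=[C:2]1c1ccc(Br)cc1`

C6 carries a methoxy group and one hydrogen and is the sole stereocentre of the reactant. Its neighbour C2 carries a para-bromophenyl group and no hydrogen, and C8, the other neighbour of C2, carries one hydrogen and no substituent. C7 is the carbonyl carbon, bonded to C6 and to C8. The molecule, `CO[C@@H:6]1[C:7](=O)[CH:8]=[C:2]1c1ccc(Br)cc1`, is a four-membered carbon ring with a ketone and one ring double bond. Read around the ring, the atoms run C6, C7, C8, C2, and C2 is bonded back to C6. The carbonyl carbon thus stands between the methoxy-bearing carbon and the alkene carbon with the hydrogen, while the aryl-bearing alkene carbon is attached to the methoxy-bearing carbon.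

One ring bond goes in this reaction: C7-C6 breaks. The other three ring bonds remain, and each changes its order: C7-C8 rises to a double bond, C2-C6 rises to a double bond, and C8-C2 drops to a single bond. The ring is gone, and the four former ring carbons now form an open chain in the order C6, C2, C8, C7. No atom enters or leaves, so the product `CO/C=C(\C=C=O)c1ccc(Br)cc1` is an isomer of the reactant.

In this product C7 stands at one end of the chain, doubly bonded both to its oxygen and to C8, a cumulated arrangement. C8 keeps its hydrogen. C2 keeps the para-bromophenyl group and is the branch point of the chain. C6, at the other end, keeps the methoxy group and its hydrogen and is no longer a stereocentre. As drawn, the methoxy group and the aryl group lie on opposite sides of the double bond between these two carbons.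

For this reaction's class there is a card, counted over 59 reactions that we computed ourselves; as drawn, each is an electrocyclic ring opening of a cyclobutenone to a vinylketene, and each has a path that joins its two ends; all of them have an aryl or hetaryl group as their varied group. A barrier counts from the minimum at the reactant end of the path; all energies are electronic, at ωB97M-V/def2-TZVP//B3LYP-D3(BJ)/def2-SVP in the gas phase. On the card the middle eight tenths of the barriers run from 24.1 kcal/mol to 37.2 kcal/mol, around a median of 29.2 kcal/mol. With each member left out in turn, the median of the others misses its barrier by 4.5 kcal/mol on the mean and comes within two kcal/mol for 20% of them. This reaction's own estimate, made without it, is 29.1 kcal/mol. Computed for this reaction itself, the barrier is 37.3 kcal/mol. Among the card's barriers this one lies at the upper edge of the span that holds eight of ten. At 8.2 kcal/mol too low, the estimate's miss is larger than the card's mean error of 4.5 kcal/mol. At the saddle point, C7-C6 measures 2.11 Å to 2.17 Å in eight of ten of the card's reactions, 2.13 Å by the card's estimate and 2.11 Å in the calculation. The saddle point is central, judged by how far the bond changes have come.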